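How far does the barrier of this step differ from one level of theory to the next?

Let us begin with the bonds. In `C[C@@:8]1(C(F)F)[CH:5]=[CH:3][C:4]1=O>>C/[C:8](C(F)F)=[CH:5]/[CH:3]=[C:4]=O` one bond has to break, C4-C8, and the drawing shows none that forms. C4 carries the oxygen, and C8 carries a methyl group and a difluoromethyl group. The reactant holds a ring of four carbons, C3, C4, C8 and C5, with a double bond between C3 and C5. With C4-C8 lost, the chain runs open from C8 through C5 and C3 to C4. Read along that chain: C4-C3 rises to a double bond, C5-C8 rises to a double bond, and C3-C5 drops to a single bond. C4 keeps its oxygen. The step drawn here, read from left to right, is an electrocyclic ring opening of a cyclobutenone to a vinylketene.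

The calculation located the saddle point and the minima on both sides at B3LYP-D3(BJ)/def2-SVP, and each other level is a single point on those structures. What barrier does each level assign to this one saddle point? What reaction energy goes with it? And how large is the shift of each level against the level of the geometry? The setting, unless another is named: electronic energy, B3LYP-D3(BJ)/def2-SVP, the gas phase; a barrier is measured from the reactant at its lowest located minimum.

Start with the geometry's own level, where the step costs a barrier of 24.6 kcal/mol at B3LYP-D3(BJ)/def2-SVP in the gas phase, in electronic energy, above the reactant at its lowest located minimum. The first single point on the same structures assigns a barrier of 24.6 kcal/mol at B3LYP/6-31G(d)//B3LYP-D3(BJ)/def2-SVP in the gas phase, in electronic energy, above the reactant at its lowest located minimum. A second single point yields a barrier of 22.7 kcal/mol at B3LYP-D3(BJ)/def2-TZVP//B3LYP-D3(BJ)/def2-SVP in the gas phase, in electronic energy, above the reactant at its lowest located minimum. Two levels remain, each with a functional of its own. One of them assigns a barrier of 27.1 kcal/mol at M06-2X/def2-TZVP//B3LYP-D3(BJ)/def2-SVP in the gas phase, in electronic energy, above the reactant at its lowest located minimum. The last of them yields a barrier of 28.7 kcal/mol at ωB97X-D/6-311+G(d,p)//B3LYP-D3(BJ)/def2-SVP in the gas phase, in electronic energy, above the reactant at its lowest located minimum.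

Now the other end of the path, the product `C/C(=C/C=C=O)C(F)F` set against the reactant `C[C@@]1(C(F)F)C=CC1=O`. At the geometry's own level the step has a -5.4 kcal/mol reaction energy at B3LYP-D3(BJ)/def2-SVP in the gas phase, in electronic energy, between the reactant and the product, each at its lowest located minimum. The first single point returns a -5.3 kcal/mol reaction energy at B3LYP/6-31G(d)//B3LYP-D3(BJ)/def2-SVP in the gas phase, in electronic energy, between the reactant and the product, each at its lowest located minimum. The second brings a -8.5 kcal/mol reaction energy at B3LYP-D3(BJ)/def2-TZVP//B3LYP-D3(BJ)/def2-SVP in the gas phase, in electronic energy, between the reactant and the product, each at its lowest located minimum. The third carries a -5.1 kcal/mol reaction energy at M06-2X/def2-TZVP//B3LYP-D3(BJ)/def2-SVP in the gas phase, in electronic energy, between the reactant and the product, each at its lowest located minimum. The fourth leaves a -2.1 kcal/mol reaction energy at ωB97X-D/6-311+G(d,p)//B3LYP-D3(BJ)/def2-SVP in the gas phase, in electronic energy, between the reactant and the product, each at its lowest located minimum.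

What remains is the shift of each single point against the geometry's own level, taken in the same order of levels. For the first single point, in electronic energy in the gas phase, the change from B3LYP-D3(BJ)/def2-SVP to B3LYP/6-31G(d)//B3LYP-D3(BJ)/def2-SVP moves the barrier, counted from the reactant at its lowest located minimum, by 0.0 kcal/mol, which counts as about the same. For the second, in electronic energy in the gas phase, the change from B3LYP-D3(BJ)/def2-SVP to B3LYP-D3(BJ)/def2-TZVP//B3LYP-D3(BJ)/def2-SVP lowers the barrier, counted from the reactant at its lowest located minimum, by 1.9 kcal/mol. For the third, in electronic energy in the gas phase, the change from B3LYP-D3(BJ)/def2-SVP to M06-2X/def2-TZVP//B3LYP-D3(BJ)/def2-SVP raises the barrier, counted from the reactant at its lowest located minimum, by 2.5 kcal/mol. And for the fourth, in electronic energy in the gas phase, the change from B3LYP-D3(BJ)/def2-SVP to ωB97X-D/6-311+G(d,p)//B3LYP-D3(BJ)/def2-SVP raises the barrier, counted from the reactant at its lowest located minimum, by 4.1 kcal/mol.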